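How high is the barrier of the step below, and which kind of energy and which starting point does that number stand on? Read the structures first: `[N-:9]=[N+:7]=[O:6].COB(OC)[C:2]#[CH:4]>>COB(OC)[c:2]1[o:6][n:7][n:9][cH:4]1`. On the alkyne, C2 bears the boron atom with its two methoxy groups, and C4 bears a hydrogen. In the other partner, N7 stands in the middle of the chain, with O6 and N9 at its two ends. Two bonds form, O6-C2 and N9-C4, and they close the five-membered ring of the product, with the boron group on C2 next to O6. The step drawn here, read from left to right, is a 1,3-dipolar cycloaddition of nitrous oxide to an alkyne.

From these structures one would expect nitrous oxide to be a reluctant partner with a very stable pi system. The forecaster reasoned that its orbitals would be low in energy and that it would resist the bending needed to bring both ends onto the alkyne. The forecaster expected the boron group to help somewhat by polarising the triple bond. The forecaster judged that the step would release energy on balance; it reasoned that the two new bonds would exceed the lost pi bonding, but that nitrous oxide would give up a very stable framework.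

Here the level is ωB97M-V/def2-TZVP//B3LYP-D3(BJ)/def2-SVP in the gas phase, energies are told in electronic energy and a barrier is measured from the separated molecules, save where something else is named. The calculation gives a barrier that comes to 27.5 kcal/mol above the separated molecules, in electronic energy at ωB97M-V/def2-TZVP//B3LYP-D3(BJ)/def2-SVP in the gas phase. Concerning the barrier, the blind forecast of 27.0 kcal/mol for the barrier in electronic energy above the separated molecules at ωB97M-V/def2-TZVP//B3LYP-D3(BJ)/def2-SVP in the gas phase turned out 0.5 kcal/mol too low, which counts as a hit.

Now the kinds of energy, starting from this bare electronic value. Zero-point energy is the vibrational energy that a molecule keeps even in its lowest state. Next comes a barrier that comes to 28.1 kcal/mol above the separated molecules, in electronic energy with zero-point energy at ωB97M-V/def2-TZVP//B3LYP-D3(BJ)/def2-SVP in the gas phase. Beyond that lies a barrier that comes to 27.5 kcal/mol above the separated molecules, in enthalpy at ωB97M-V/def2-TZVP//B3LYP-D3(BJ)/def2-SVP in the gas phase. The count then reaches a barrier that comes to 38.5 kcal/mol above the separated molecules, in free energy (harmonic, 1 atm) at ωB97M-V/def2-TZVP//B3LYP-D3(BJ)/def2-SVP in the gas phase. The treatment of the low modes enters in a barrier that comes to 39.1 kcal/mol above the separated molecules, in free energy (low modes after Grimme, 1 atm) at ωB97M-V/def2-TZVP//B3LYP-D3(BJ)/def2-SVP in the gas phase. The standard state enters in a barrier that comes to 36.6 kcal/mol above the separated molecules, in free energy (harmonic, 1 M) at ωB97M-V/def2-TZVP//B3LYP-D3(BJ)/def2-SVP in the gas phase and a barrier that comes to 37.2 kcal/mol above the separated molecules, in free energy (low modes after Grimme, 1 M) at ωB97M-V/def2-TZVP//B3LYP-D3(BJ)/def2-SVP in the gas phase.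

All of these stood on the separated molecules. The two partners also form a complex, and this minimum at the reactant end of the path is a starting point of its own. From this second zero the saddle point shows a barrier that comes to 31.0 kcal/mol above the complex of the two partners, in electronic energy at ωB97M-V/def2-TZVP//B3LYP-D3(BJ)/def2-SVP in the gas phase. Its counterpart with the low modes is a barrier that comes to 32.7 kcal/mol above the complex of the two partners, in free energy (low modes after Grimme, 1 atm) at ωB97M-V/def2-TZVP//B3LYP-D3(BJ)/def2-SVP in the gas phase.

The path ends with a reaction energy that comes to -38.7 kcal/mol between the minima at the two ends of the path, in electronic energy at ωB97M-V/def2-TZVP//B3LYP-D3(BJ)/def2-SVP in the gas phase. The other level has a reaction energy that comes to -37.5 kcal/mol between the minima at the two ends of the path, in electronic energy at B3LYP-D3(BJ)/def2-SVP in the gas phase. The separate molecules show a reaction energy that comes to -42.2 kcal/mol between the separate, relaxed molecules of the two sides, in electronic energy at ωB97M-V/def2-TZVP//B3LYP-D3(BJ)/def2-SVP in the gas phase. The blind forecast of -26.0 kcal/mol for the reaction energy in electronic energy between the separate, relaxed molecules of the two sides at ωB97M-V/def2-TZVP//B3LYP-D3(BJ)/def2-SVP in the gas phase turned out 16.2 kcal/mol too high.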